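The step as drawn is `[CH:6]#[N+:7][S-:2].C[C:5](C)=[CH:3]c1ncco1>>C[C:5]1(C)[CH:6]=[N:7][S:2][C@@H:3]1c1ncco1`. C5 carries two methyl groups, and C3 carries one hydrogen and the oxazole ring. In the other partner, C6 bears one hydrogen, S2 is the sulfur end with the formal negative charge, and N7 stands between them with the formal positive charge. C6-C5 and S2-C3 form, C6-N7 drops from a triple to a double bond, and C5-C3 drops to a single bond. The product has a new five-membered ring holding sulfur and nitrogen side by side.

The step drawn here, read from left to right, is a 1,3-dipolar cycloaddition of a nitrile sulfide to an alkene.

The forecaster judged the dipole highly reactive. The forecaster reasoned that the oxazole ring on C3 would extend conjugation at the transition state. A trisubstituted alkene should react less readily than a terminal one. The forecaster reasoned that bringing C6 onto C5 would cost energy with two methyl groups already there. The barrier should therefore sit somewhat above that of a plain alkene. For the overall energy, the forecaster reasoned that two pi bonds would be traded for two sigma bonds. It thought that using up the unstable dipole would be a strong driving force, and it pictured a comfortable ring with the methyl pair favouring closure. The step should therefore run downhill.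

Now for the calculation. Barriers are counted from the separated molecules; unless something else is named they are given in electronic energy, in the gas phase, at ωB97M-V/def2-TZVP//B3LYP-D3(BJ)/def2-SVP. For this saddle point the calculation arrives at a barrier of 11.4 kcal/mol in electronic energy above the separated molecules at ωB97M-V/def2-TZVP//B3LYP-D3(BJ)/def2-SVP in the gas phase. The blind forecast of 13.0 kcal/mol for the barrier in electronic energy above the separated molecules at ωB97M-V/def2-TZVP//B3LYP-D3(BJ)/def2-SVP in the gas phase was 1.6 kcal/mol too high, which counts as a hit.

A chemist reading this next wants to see how the number moves with the method. Keeping the structures of the saddle point and of the minima on both sides as B3LYP-D3(BJ)/def2-SVP gave them, the barrier in electronic energy above the separated molecules in the gas phase is 5.7 kcal/mol at B3LYP-D3(BJ)/def2-SVP, 10.4 kcal/mol at M06-2X/6-311+G(d,p), 7.2 kcal/mol at PBE0-D3(BJ)/def2-TZVP, 12.7 kcal/mol at ωB97X-D/def2-TZVP and 11.4 kcal/mol at ωB97M-V/def2-TZVP.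

Each of these can also be lined up against the level that made the geometries. Set against B3LYP-D3(BJ)/def2-SVP, M06-2X/6-311+G(d,p)//B3LYP-D3(BJ)/def2-SVP raises the barrier, counted from the separated molecules, by 4.7 kcal/mol, both in electronic energy in the gas phase. In the same comparison, set against B3LYP-D3(BJ)/def2-SVP, PBE0-D3(BJ)/def2-TZVP//B3LYP-D3(BJ)/def2-SVP raises the barrier, counted from the separated molecules, by 1.5 kcal/mol, both in electronic energy in the gas phase. Closing this comparison, set against B3LYP-D3(BJ)/def2-SVP, ωB97X-D/def2-TZVP//B3LYP-D3(BJ)/def2-SVP raises the barrier, counted from the separated molecules, by 7.0 kcal/mol, both in electronic energy in the gas phase.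

Solvent comes in last. Going from the gas phase to a conductor-like polarizable continuum model of acetonitrile at B3LYP-D3(BJ)/def2-SVP, in electronic energy, raises the barrier, counted from the separated molecules, by 2.5 kcal/mol. With the second model of that solvent, going from the gas phase to the SMD (solvation model based on density) continuum model of acetonitrile at B3LYP-D3(BJ)/def2-SVP, in electronic energy, raises the barrier, counted from the separated molecules, by 2.5 kcal/mol. Turning to the other solvent, going from the gas phase to a conductor-like polarizable continuum model of toluene at B3LYP-D3(BJ)/def2-SVP, in electronic energy, raises the barrier, counted from the separated molecules, by 1.3 kcal/mol. In that same solvent, going from the gas phase to the SMD (solvation model based on density) continuum model of toluene at B3LYP-D3(BJ)/def2-SVP, in electronic energy, raises the barrier, counted from the separated molecules, by 1.9 kcal/mol.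

That leaves the place where the step leads. The path ends in a reaction energy of -37.9 kcal/mol in electronic energy between the minima at the two ends of the path at ωB97M-V/def2-TZVP//B3LYP-D3(BJ)/def2-SVP in the gas phase. The same path also shows a reaction energy of -26.6 kcal/mol in electronic energy between the minima at the two ends of the path at B3LYP-D3(BJ)/def2-SVP in the gas phase. The separated partners show a reaction energy of -48.2 kcal/mol in electronic energy between the separate, relaxed molecules of the two sides at ωB97M-V/def2-TZVP//B3LYP-D3(BJ)/def2-SVP in the gas phase. The blind forecast of -50.0 kcal/mol for the reaction energy in electronic energy between the separate, relaxed molecules of the two sides at ωB97M-V/def2-TZVP//B3LYP-D3(BJ)/def2-SVP in the gas phase was 1.8 kcal/mol too low, which counts as a hit.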